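The question is which way round `C=[N+]1CCC(=O)[N-]1` adds to `C#CCC(F)F`, and how the two transition states compare.

In `O=C1CC[N+:1](=[CH2:3])[N-:8]1` the methylene carbon C3 is double-bonded to N1, which bears the formal positive charge. N1 is bonded in the ring to N8, which bears the formal negative charge. N8 stands next to the ring carbonyl group, and C3 carries only hydrogens. In `FC(F)C[C:6]#[CH:5]` the triple bond joins C5 and C6. C5 is the terminal carbon and carries a hydrogen, while C6 carries the difluoroethyl group.

C3 and N8 can meet the alkyne in two ways, and two bonds form on each path. On the substituted carbon at nitrogen path, `O=C1CC[N+:1](=[CH2:3])[N-:8]1.FC(F)C[C:6]#[CH:5]>>O=C1CC[N:1]2[CH2:3][CH:5]=[C:6](CC(F)F)[N:8]12`, C3-C5 and N8-C6 form, and the product is `O=C1CCN2CC=C(CC(F)F)N12`. On the substituted carbon at carbon path, `O=C1CC[N+:1](=[CH2:3])[N-:8]1.FC(F)C[C:6]#[CH:5]>>O=C1CC[N:1]2[CH2:3][C:6](CC(F)F)=[CH:5][N:8]12`, C3-C6 and N8-C5 form, and the product is `O=C1CC[N:1]2[CH2:3][C:6](CC(F)F)=[CH:5][N:8]12`. On both paths C3-N1 drops to a single bond and the triple bond between C5 and C6 drops to a double bond. C6 and its difluoroethyl group end up bonded to N8 in the one product and to C3 in the other.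

From these structures the forecaster reasoned that the ring carbonyl would drain electron density from N8 and leave C3 as the strongly electrophilic end. It reasoned that the difluoroethyl group would withdraw density mildly from C6 and leave C5 as the more nucleophilic end of the triple bond. The occupied pi orbital of the alkyne should be larger on the unsubstituted carbon and should meet a vacant orbital concentrated on C3. The strongest bonding contact should therefore be C3 with C5, with N8 and C6 closing the ring. The rival pairing should be less favourable at both contacts. The forecaster expected that the substituted carbon at nitrogen path would have the lower barrier. The forecaster judged that the difluoroethyl group would be a weak perturbation and that the difference between the barriers would be slight.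

The level is ωB97M-V/def2-TZVP//B3LYP-D3(BJ)/def2-SVP in the gas phase, the energies are given in electronic energy and a barrier is counted from the separated molecules, unless something else is named. The blind forecast that the substituted carbon at nitrogen path would have the lower barrier holds: the barrier in electronic energy above the separated molecules at ωB97M-V/def2-TZVP//B3LYP-D3(BJ)/def2-SVP in the gas phase on the substituted carbon at carbon path, 9.4 kcal/mol, is higher than that on the substituted carbon at nitrogen path, 6.9 kcal/mol. As for the size of the gap, the blind forecast of 1.5 kcal/mol for the gap by which the substituted carbon at nitrogen path would lie below the other, both barriers taken in electronic energy above the separated molecules at ωB97M-V/def2-TZVP//B3LYP-D3(BJ)/def2-SVP in the gas phase, came out 1.0 kcal/mol too small, which counts as a hit. The substituted carbon at nitrogen path is favoured over the substituted carbon at carbon path, of the paths computed. In the calculation, the barrier in electronic energy above the separated molecules at ωB97M-V/def2-TZVP//B3LYP-D3(BJ)/def2-SVP in the gas phase of the substituted carbon at nitrogen path lies 2.5 kcal/mol below that of the substituted carbon at carbon path.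

Next come the geometries of the two saddle points. By bond order is meant the Wiberg bond order in the IAO basis, at B3LYP-D3(BJ)/def2-SVP. Taking them in turn, the optimised structure has C3-C5 at 2.13 Å and N8-C6 at 2.39 Å at the transition state of the substituted carbon at nitrogen path. C3-C5 has covered 36% of the way to its product bond order, and N8-C6 has covered 20% of the way to its product bond order. The rival saddle point has C3-C6 at 2.20 Å and N8-C5 at 2.21 Å at the transition state of the substituted carbon at carbon path. C3-C6 has covered 33% of the way to its product bond order, and N8-C5 has covered 26% of the way to its product bond order. The transition state is early in both paths.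

For the products, the reaction energy in electronic energy between the separate, relaxed molecules of the two sides at ωB97M-V/def2-TZVP//B3LYP-D3(BJ)/def2-SVP in the gas phase on the substituted carbon at nitrogen path, -61.4 kcal/mol, is lower than that on the substituted carbon at carbon path, -59.4 kcal/mol. A final comparison concerns the barriers themselves: the barrier in electronic energy above the separated molecules at B3LYP-D3(BJ)/def2-SVP in the gas phase on the substituted carbon at nitrogen path, 1.1 kcal/mol, is lower than that on the substituted carbon at carbon path, 4.3 kcal/mol.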